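The groups on and next to the reacting atoms can be read off the drawn step: `C[S@@:7](=[O:8])[CH2:1][CH:9]1CCCC1>>C[S:7][OH:8].C1CC[C:9](=[CH2:1])C1`.

The step drawn here, read from left to right, is a sulfoxide syn elimination.

What stands at the reacting atoms of the reactant, `C[S@@:7](=[O:8])[CH2:1][CH:9]1CCCC1`? S7 carries a methyl group, the oxygen O8 and the methylene carbon C1, and it is drawn as a stereocentre with a defined configuration. C1 links S7 to C9, a ring carbon that bears H9. The ring has five carbons.

What stands on the product side? One molecule has become two. The sulfur-bearing one is the sulfenic acid `C[S:7][OH:8]`, with the former H9 on O8. The other is methylenecyclopentane, `[CH2:1]=[C:9]1CCCC1`, in which C1 is the methylene end on C9.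

Which bonds are new, and which are gone? H9-O8 forms. H9-C9 breaks, and C1-S7 breaks. These two broken bonds start from neighbouring atoms, C9 and C1. C9-C1 rises to a double bond, and S7-O8 drops to a single bond.

The class is one in which one molecule becomes two; each reaction energy is the difference between the separate, relaxed molecules of the two sides: what the product side has, less what the reactant side has; everything here is at B3LYP-D3(BJ)/def2-SVP in the gas phase, the geometries and harmonic frequencies too; free energies are for ideal gases at 298.15 K, each species at 1 atm. In electronic energy the reaction energy is 9.3 kcal/mol, in free energy -5.0 kcal/mol: this step's correction comes to -14.3 kcal/mol. -11.9 kcal/mol is the entropy term by itself: splitting one molecule into two trades vibration for translation and rotation; the rest of the correction, -2.4 kcal/mol, is zero-point energy and thermal enthalpy.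

Across all classes, over 8,144 computed steps in which one molecule becomes two (none larger than 24 non-hydrogen atoms), the median correction is -15.1 kcal/mol, four in five from -17.1 kcal/mol to -13.3 kcal/mol; so a step of no known class is estimated by its electronic reaction energy less 15.1 kcal/mol, with 2.0 kcal/mol as the margin. That margin comes from the steps counted, most of which lose a small molecule, and does not hold for every class: many steps that split a molecule take off about 18 kcal/mol. Among 93 counted steps of this class the median correction is -15.5 kcal/mol; -17.1 kcal/mol to -14.4 kcal/mol holds four in five; this step's own correction lies over that range. To estimate the reaction energy in free energy of a further step of this class, take 15.5 kcal/mol off its electronic reaction energy and allow 1.6 kcal/mol, that range's farthest reach from its median; both margins are on the correction between the two kinds of energy, neither on the level's own error.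

Worked on this step, the rule by the count of molecules gives -5.8 kcal/mol; computed: -5.0 kcal/mol; 0.8 kcal/mol apart, inside the count's margin of 2.0 kcal/mol. The class's rule on this step: 9.3 kcal/mol less 15.5 kcal/mol gives -6.2 kcal/mol, 1.2 kcal/mol from the computed -5.0 kcal/mol, inside the class's margin of 1.6 kcal/mol; here the coarser rule comes nearer; since the class's margin is the longer side of the class's range, a step beyond the end nearer the median can still lie inside that margin. A basis as small as def2-SVP describes oxidised sulfur poorly. With the geometries unchanged, a better level, ωB97M-V/def2-TZVP, gives this step an electronic reaction energy of +16.8 kcal/mol. In free energy that makes +2.5 kcal/mol, which is uphill, not downhill.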